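What could the forecaster see? It saw the structures and the bonds that change, and it saw no number of any calculation. A barrier height, a length at the transition state and the place of that transition state along the path all lay out of its view.

The step as drawn is `C=C[N:7]=[N+:8]=[N-:1].CC(C)[C:3]#[C:4]C>>C=C[n:7]1[n:8][n:1][c:3](C(C)C)[c:4]1C`. The step drawn here, read from left to right, is a 1,3-dipolar cycloaddition of an azide to an alkyne. Partner A is `C=C[N:7]=[N+:8]=[N-:1]`, which bears N1, N7 and N8, and partner B is `C[C:4]#[C:3]C(C)C`, which bears C3 and C4. In partner A a vinyl group stands on N7, and the chain runs from N7 through N8 to the terminal N1. In partner B an isopropyl group stands on C3 and a methyl group on C4, and a triple bond joins C3 and C4. Two bonds form, N7-C4 and N1-C3. The product `C=Cn1nnc(C(C)C)c1C` holds a ring of five atoms.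

What would somebody with only this drawing make of the barrier? The forecaster judged that an alkyne bearing two alkyl groups would be a sluggish partner for an azide. It reasoned that the vinyl group on N7 would stabilise the dipole slightly and so raise the barrier. The forecaster inferred a figure for the barrier from these two points.

And the bond lengths? The forecaster argued that the isopropyl group on C3 would hinder the approach of N1. It expected N1-C3 to be the longer of the two forming bonds at the transition state, and it guessed a length for each.

Where along the path should the transition state lie? The forecaster reasoned that a ring closure releasing so much energy should keep it from lying late. It reasoned that the height of the barrier should keep it from lying very early. The forecaster concluded that the transition state would be central.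

Now the calculation, one question at a time. Which pair of frontier orbitals stands closer in energy? The gap from the HOMO of partner A to the LUMO of partner B at B3LYP-D3(BJ)/def2-SVP, 7.9 eV, is larger than the gap from the HOMO of partner B to the LUMO of partner A at B3LYP-D3(BJ)/def2-SVP, 5.6 eV.

Next comes the cost of reaching the transition state, and a figure means little until its terms are named. Unless something else is named, barriers are counted from the complex of the two partners and given in free energy (low modes after Grimme, 1 atm), in the gas phase, at ωB97M-V/def2-TZVP//B3LYP-D3(BJ)/def2-SVP. What must be spent on distorting the partners, and what comes back from their contact? The 19.6 kcal/mol of electronic energy to distort partner A, the 9.2 kcal/mol of electronic energy to distort partner B and the electronic interaction energy of -14.4 kcal/mol between them add up to the barrier of 14.4 kcal/mol in electronic energy above the separated molecules at B3LYP-D3(BJ)/def2-SVP in the gas phase. Who bears the larger share of that distortion? The electronic distortion energy of partner A at B3LYP-D3(BJ)/def2-SVP in the gas phase, 19.6 kcal/mol, is larger than that of partner B, 9.2 kcal/mol.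

For the step as drawn, the calculation arrives at a barrier that comes to 26.2 kcal/mol above the complex of the two partners, in free energy (low modes after Grimme, 1 atm) at ωB97M-V/def2-TZVP//B3LYP-D3(BJ)/def2-SVP in the gas phase. The blind forecast of 29.0 kcal/mol for the barrier in free energy (low modes after Grimme, 1 atm) above the complex of the two partners at ωB97M-V/def2-TZVP//B3LYP-D3(BJ)/def2-SVP in the gas phase lies 2.8 kcal/mol over the calculated value.

What does the whole path come to? The step carries a reaction energy of -59.6 kcal/mol between the minima at the two ends of the path, in free energy (low modes after Grimme, 1 atm) at ωB97M-V/def2-TZVP//B3LYP-D3(BJ)/def2-SVP in the gas phase.

Then the geometry: where do the forming bonds stand at the transition state? The optimised structure has N7-C4 measuring 2.28 Å at the transition state. The forecast of 2.17 Å for N7-C4 is 0.11 Å shorter than the calculated value and counts as a hit. For the second forming bond it has N1-C3 measuring 2.12 Å. The forecast of 2.28 Å for N1-C3 is 0.16 Å longer than the calculated value. The forecast that N1-C3 would be the longer forming bond does not hold: N7-C4 is the longer.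

A length needs a yardstick. At the product end, the calculation has N7-C4 measuring 1.37 Å at the product end of the path, beside N1-C3 measuring 1.37 Å.

Lengths leave a further question open, and it needs its own measure. By bond order is meant the Wiberg bond order in the IAO basis, by charge the IAO charge, at B3LYP-D3(BJ)/def2-SVP. Has charge passed between the partners? Partner B has given up 0.09 e of charge at the transition state, and partner A has taken up 0.09 e of charge at the transition state.

And the bonds themselves? The forming pair shows N7-C4 with a bond order of 0.23 at the transition state and N1-C3 with a bond order of 0.31. Within the partners stand N8-N1 with a bond order of 2.10 and C4-C3 with a bond order of 2.47.

How much of the whole change does that represent? N7-C4 has made 19% of its change in bond order, and N1-C3 has made 24% of its change in bond order. On average the two forming bonds stand at 21% of their change in bond order. The evenness of the pair comes to a synchronicity of 0.89 at the transition state.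

What kind of transition state is this, then? The blind forecast that the transition state would be central does not hold: this is an early transition state.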